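The 4-chlorophenyl member: `Clc1ccc([C:8]([CH:2]=[C:3]=[O:6])=[O:7])cc1.C[C:9](C(F)(F)F)=[O:5]>>C[C@@:9]1(C(F)(F)F)[O:7][C:8](c2ccc(Cl)cc2)=[CH:2][C:3](=[O:6])[O:5]1`

The trifluoromethyl member: `FC(F)(F)[C:8]([CH:2]=[C:3]=[O:6])=[O:7].C[C:9](C(F)(F)F)=[O:5]>>C[C@@:9]1(C(F)(F)F)[O:7][C:8](C(F)(F)F)=[CH:2][C:3](=[O:6])[O:5]1`

Taken from left to right as drawn, the one reaction is a [4+2] cycloaddition of an alpha-oxoketene with a carbonyl compound to a 1,3-dioxin-4-one and so is the other.

Same in both reactions: the partner on the left, a ketone with O5 double-bonded to C9, where C9 carries a methyl group and a trifluoromethyl group. Note to self: that trifluoromethyl group on C9 belongs to both members and is never the varied one. In the 4-chlorophenyl member and the trifluoromethyl member alike, the left-hand side is two separate molecules: the ketone and an alpha-oxoketene, with O7 double-bonded to C8, C8 bonded to C2, C2 double-bonded to C3, and C3 double-bonded to O6. The right-hand side is one molecule, a six-membered ring running O7, C8, C2, C3, O5, C9. Two bonds form, O7-C9 and C3-O5, and these close the ring. Of the double bonds drawn on the left, O7-C8 drops to a single bond, C2-C3 drops to a single bond and C9-O5 drops to a single bond. C8-C2 rises to a double bond. No bond between two atoms is gone altogether.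

The one change between the members is the group on C8: a 4-chlorophenyl group in the 4-chlorophenyl member, a trifluoromethyl group in the trifluoromethyl member. On both sides it stands directly on C8, an atom whose bonds change. On the left C8 is a carbonyl carbon; on the right C8 is a ring carbon bonded to O7 and double-bonded to C2.

Only the level changes; the reaction energies stay electronic and in the gas phase; structures are not part of the comparison: reactants and products are those optimised at B3LYP-D3(BJ)/def2-SVP for both levels; lower means more negative or less positive, and a lower member is named only where the two differ by more than 1.0 kcal/mol; right-hand side less left-hand side, taken between the separate, relaxed molecules of the two sides: that is either member's reaction energy.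

The reaction energies at M06-2X/def2-TZVP are -32.3 kcal/mol (the 4-chlorophenyl member) and -30.8 kcal/mol (the trifluoromethyl member); the 4-chlorophenyl member's reaction energy is the lower of the two, by 1.5 kcal/mol.

The 4-chlorophenyl member has a reaction energy of -30.4 kcal/mol at ωB97M-V/def2-TZVP, the trifluoromethyl member one of -29.0 kcal/mol; the 4-chlorophenyl member's reaction energy is the lower of the two, by 1.4 kcal/mol.

The difference, the trifluoromethyl member's reaction energy less the 4-chlorophenyl member's, is what a formal exchange would cost or give: the trifluoromethyl member's reaction forwards together with the 4-chlorophenyl member's backwards.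

Between M06-2X/def2-TZVP and ωB97M-V/def2-TZVP the shifts in reaction energy are +1.9 kcal/mol for the 4-chlorophenyl member, +1.8 kcal/mol for the trifluoromethyl member; the difference between the two changes by 0.1 kcal/mol, from +1.5 kcal/mol to +1.4 kcal/mol.

In this class, where 824 pairs of 468 reactions are counted, the median sizes are 1.9 kcal/mol for the shift of a reaction energy and 0.3 kcal/mol for the change of a difference; in eight pairs out of ten the change stays at 0.5 kcal/mol or less; a lower member is named at M06-2X/def2-TZVP in 567 pairs; at ωB97M-V/def2-TZVP that member stays lower in 527, gives way in none, and the call is too close in 40; this pair is part of that count.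

For a pair of the class that was not counted, carry the difference at M06-2X/def2-TZVP over unchanged; eight times out of ten the difference at ωB97M-V/def2-TZVP lies within 0.5 kcal/mol of that; the lower member stays the lower in 527 of 567 pairs that can be ranked; single reaction energies are shifted at least twice as much, 1.9 kcal/mol against 0.3 kcal/mol in the median; agreement between the two settings is counted; the accuracy of either level is a separate matter.

In this pair the difference changes by 0.1 kcal/mol, within the rule's 0.5 kcal/mol; the ranking is the same both times: the 4-chlorophenyl member lies lower at M06-2X/def2-TZVP and at ωB97M-V/def2-TZVP.

How often such an estimate holds was counted on some computed cases of the class; for further cases it may hold less often.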